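The azide `N#CC[N:8]=[N+:2]=[N-:6]` carries a cyanomethyl group on N8; N2 is the central nitrogen with the formal positive charge, and N6 is the terminal nitrogen with the formal negative charge. The alkyne `CC[C:7]#[C:3]C(=O)OC` has two different ends. C7 bears an ethyl group, and C3 is bonded to the carbonyl carbon of a methyl ester group. The labelled reaction is `N#CC[N:8]=[N+:2]=[N-:6].CC[C:7]#[C:3]C(=O)OC>>CC[c:7]1[n:6][n:2][n:8](CC#N)[c:3]1C(=O)OC`.

The product `CC[c:7]1[n:6][n:2][n:8](CC#N)[c:3]1C(=O)OC` contains a five-membered ring of three nitrogen atoms and two carbon atoms. Reading the labels around it shows what the step has to do. N8-C3 forms, which places the substituted nitrogen next to the carbon that bears the ester group. N6-C7 forms, which places the terminal nitrogen next to the carbon that bears the ethyl group. The triple bond C3-C7 of the alkyne ends as a bond of the ring. No atom leaves, and every substituent stays on the atom that held it at the start. The cyanomethyl group and the ester group thus end on neighbouring ring atoms, and the ethyl group ends on the ring carbon beside the unsubstituted nitrogen N6.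

The saddle point of this step and the minima on both sides of it were optimised at B3LYP-D3(BJ)/def2-SVP in the gas phase. Every other level enters as single points on those geometries. How high is the barrier at the level of the geometry? What does each of the other levels give for the same step? How many kilocalories per mole separate each of them from the level of the geometry? For the convention, energies are given in electronic energy at B3LYP-D3(BJ)/def2-SVP in the gas phase, unless something else is named, and a barrier is counted from the separated molecules.

The climb from the two free molecules to the saddle point comes out as a 10.9 kcal/mol barrier in electronic energy above the separated molecules at B3LYP-D3(BJ)/def2-SVP in the gas phase. On the same geometries, the calculation then yields a 19.1 kcal/mol barrier in electronic energy above the separated molecules at B3LYP/def2-SVP//B3LYP-D3(BJ)/def2-SVP in the gas phase. The next level in the series returns an 18.5 kcal/mol barrier in electronic energy above the separated molecules at B3LYP/6-31G(d)//B3LYP-D3(BJ)/def2-SVP in the gas phase. A further level has a 15.3 kcal/mol barrier in electronic energy above the separated molecules at M06-2X/6-31G(d)//B3LYP-D3(BJ)/def2-SVP in the gas phase. The remaining level of the set assigns the step a 17.3 kcal/mol barrier in electronic energy above the separated molecules at ωB97M-V/def2-TZVP//B3LYP-D3(BJ)/def2-SVP in the gas phase.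

The reaction energies are told in the same order. The ring closure has a reaction energy in electronic energy between the separate, relaxed molecules of the two sides at B3LYP-D3(BJ)/def2-SVP in the gas phase that comes to -79.9 kcal/mol. Next comes a reaction energy in electronic energy between the separate, relaxed molecules of the two sides at B3LYP/def2-SVP//B3LYP-D3(BJ)/def2-SVP in the gas phase that comes to -71.5 kcal/mol. Then there is a reaction energy in electronic energy between the separate, relaxed molecules of the two sides at B3LYP/6-31G(d)//B3LYP-D3(BJ)/def2-SVP in the gas phase that comes to -71.7 kcal/mol. The fourth entry is a reaction energy in electronic energy between the separate, relaxed molecules of the two sides at M06-2X/6-31G(d)//B3LYP-D3(BJ)/def2-SVP in the gas phase that comes to -84.1 kcal/mol. The series closes with a reaction energy in electronic energy between the separate, relaxed molecules of the two sides at ωB97M-V/def2-TZVP//B3LYP-D3(BJ)/def2-SVP in the gas phase that comes to -78.5 kcal/mol.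

The shifts of the barrier remain, again level by level. Set against B3LYP-D3(BJ)/def2-SVP, B3LYP/def2-SVP//B3LYP-D3(BJ)/def2-SVP raises the barrier, counted from the separated molecules, by 8.2 kcal/mol, both in electronic energy in the gas phase. Set against B3LYP-D3(BJ)/def2-SVP, B3LYP/6-31G(d)//B3LYP-D3(BJ)/def2-SVP raises the barrier, counted from the separated molecules, by 7.6 kcal/mol, both in electronic energy in the gas phase. Set against B3LYP-D3(BJ)/def2-SVP, M06-2X/6-31G(d)//B3LYP-D3(BJ)/def2-SVP raises the barrier, counted from the separated molecules, by 4.3 kcal/mol, both in electronic energy in the gas phase. Set against B3LYP-D3(BJ)/def2-SVP, ωB97M-V/def2-TZVP//B3LYP-D3(BJ)/def2-SVP raises the barrier, counted from the separated molecules, by 6.4 kcal/mol, both in electronic energy in the gas phase.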